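A: Here is the step: `Fc1ccc(C(C)=O)[c:2](c1[C@@H]1[C@H](NC(=O)Nc2ccc(Br)cn2)C1)[O-:5].C(=C)[CH2:9][Br:8]>>Brc1ccc(NC(N[C@@H]2C[C@@H]2c2c(F)ccc(C(C)=O)[c:2]2[O:5][CH2:9]C=C)=O)nc1.[Br-:8]`. The forecaster pictured O5 attacking C9 from the back with bromide leaving in the same act.

A: What happens here is a displacement of halide from an alkyl halide by an aryloxide.

B: What did it make of the attacking oxygen?

A: It thought the negative charge on O5 was spread into the ring and toward the ortho acetyl group. The forecaster thought the ring fluorine would add a small inductive pull. The forecaster judged O5 a tempered attacker.

B: And the allyl partner?

A: The forecaster reasoned that the allylic double bond should help by overlapping with the partly empty orbital at C9.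

B: Does the urea arm matter?

A: The forecaster thought its hydrogens could fold back onto O5 in the reactant anion. It reasoned that the attack should give up part of that binding.

B: How did all that reach a barrier?

A: The forecaster expected the electronic energy of the transition state to lie below the separate molecules. It reasoned that the entropy lost on joining two species should more than cancel that gain. So the forecaster expected a positive free-energy barrier.

B: And the two changing bonds?

A: It reasoned that a strong carbon-oxygen bond replacing a weak carbon-bromine bond should drive the step, and that the stabilised phenoxide should temper that drive. The forecaster judged the transition state slightly early to central. It expected C9-Br8 to be stretched beyond its reactant length and O5-C9 to stay longer than in the product.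

B: Now the calculation. What stands behind its numbers?

A: Structures and energies were obtained with the neural network potential OrbMol v2. The measure is gas-phase free energy (298 K and 1 atm, low modes treated after Grimme), from the separated molecules, save where noted.

B: How do the two sides compare?

A: The step has a reaction energy of 16.8 kcal/mol, between the separated, relaxed molecules of the two sides. At this level and on that measure the step is uphill, so the guess that the exchange of bonds would drive it did not hold.

B: And how high is the transition state?

A: The computation shows a barrier of 23.0 kcal/mol. The blind guess of 9.0 kcal/mol for the barrier was 14.0 kcal/mol too low. The path started from a single starting conformer.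

B: What is its geometry at the reacting carbon?

A: The computed structure has O5-C9-Br8 at 171° at the saddle. GFN2-xTB provided both the charges and the Wiberg bond orders.

B: How far have the bonds changed there?

A: The saddle point shows O5-C9 with a bond order of 0.37 in the transition structure, C9-Br8 with a bond order of 0.40 and C2-O5 with a bond order of 1.24.

B: Lengths, then. What of the breaking bond?

A: The allyl bromide has C9-Br8 at 1.97 Å at the start of the path, and the saddle point has C9-Br8 measuring 2.55 Å in the transition structure. The forecast of 2.33 Å for C9-Br8 ended up 0.22 Å too short.

B: And the forming bond?

A: The product has an O5-C9 separation of 1.44 Å in the path's last minimum, and the saddle point has O5-C9 of length 1.94 Å in the transition state. The forecast of 2.08 Å for O5-C9 came out 0.14 Å too long. The potential imitates ωB97M-V/def2-TZVPD. In a polar solvent, which stabilises the halide ion, such an alkylation as a rule runs downhill; the uphill reaction energy holds for the gas phase.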